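In `c1csc([C:1]#[N+:9][O-:3])c1` a thiophene ring sits on C1, which is triply bonded to N9, and N9 carries O3, with a positive formal charge on N9 and a negative one on O3. In `CO[C:4]#[C:8]C` the triple bond joins C4, which bears a methoxy group, to C8, which bears a methyl group. The reaction as drawn is `c1csc([C:1]#[N+:9][O-:3])c1.CO[C:4]#[C:8]C>>CO[c:4]1[o:3][n:9][c:1](-c2cccs2)[c:8]1C`. As drawn, from left to right, this step is a 1,3-dipolar cycloaddition of a nitrile oxide to an alkyne. Two bonds form, C1-C8 and O3-C4. The carbon with the thiophene ring thereby becomes the neighbour of the carbon with the methyl group, and the oxygen becomes the neighbour of the carbon with the methoxy group. A five-membered ring closes, running O3, N9, C1, C8, C4 and back to O3.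

The saddle point and the minima on both sides were optimised at B3LYP-D3(BJ)/def2-SVP, and every other level discussed here is a single point on those geometries. At the saddle point the reacting atoms form a ring of five atoms. How high is the barrier to this ring closure, and how much energy does the step give off? And how far do those two numbers differ from one level to another?

Unless something else is named, barriers are counted from the separated molecules and given in electronic energy, in the gas phase, at B3LYP-D3(BJ)/def2-SVP. For this saddle point the calculation gives a barrier that comes to 9.7 kcal/mol in electronic energy above the separated molecules at B3LYP-D3(BJ)/def2-SVP in the gas phase. The step as a whole comes with a reaction energy of -88.3 kcal/mol in electronic energy between the separate, relaxed molecules of the two sides at B3LYP-D3(BJ)/def2-SVP in the gas phase.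

The partners, the saddle point and the minima now stay as they are, and the level of the energy is the one new element. Next comes the single point at M06-2X/6-311+G(d,p). It yields a barrier that comes to 15.0 kcal/mol in electronic energy above the separated molecules at M06-2X/6-311+G(d,p)//B3LYP-D3(BJ)/def2-SVP in the gas phase. For the step as a whole it returns a reaction energy of -89.6 kcal/mol in electronic energy between the separate, relaxed molecules of the two sides at M06-2X/6-311+G(d,p)//B3LYP-D3(BJ)/def2-SVP in the gas phase. Going from B3LYP-D3(BJ)/def2-SVP to M06-2X/6-311+G(d,p)//B3LYP-D3(BJ)/def2-SVP, in electronic energy in the gas phase, raises the barrier, counted from the separated molecules, by 5.3 kcal/mol.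

The remaining single point uses ωB97X-D/def2-SVP. Its result for the saddle point is a barrier that comes to 13.9 kcal/mol in electronic energy above the separated molecules at ωB97X-D/def2-SVP//B3LYP-D3(BJ)/def2-SVP in the gas phase. The two sides of the step stand at a reaction energy of -95.1 kcal/mol in electronic energy between the separate, relaxed molecules of the two sides at ωB97X-D/def2-SVP//B3LYP-D3(BJ)/def2-SVP in the gas phase. Going from B3LYP-D3(BJ)/def2-SVP to ωB97X-D/def2-SVP//B3LYP-D3(BJ)/def2-SVP, in electronic energy in the gas phase, raises the barrier, counted from the separated molecules, by 4.2 kcal/mol.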